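In `Fc1ccccc1[NH2+:1][BH3-:4].C[CH:8]=[O:7]>>Fc1ccccc1[NH:1][BH2:4].C[CH2:8][OH:7]`, H1-O7 and H4-C8 are the new bonds, and H1-N1 and B4-H4 are the bonds that break. The step drawn here, read from left to right, is a transfer of two hydrogens from an amine borane to a carbonyl group. The drawing moves H1 from N1 to O7 and H4 from B4 to C8, and C8-O7 drops to a single bond. Nitrogen and boron stay joined in the product `BNc1ccccc1F`, and the carbonyl partner `CC=O` ends as `CCO`. One saddle point lies between these two ends, and its height can be quoted in several ways. How high does it stand, in which kind of energy, and counted from which zero?

To begin, what follows is electronic energy at ωB97M-V/def2-TZVP on geometries from B3LYP-D3(BJ)/def2-SVP in the gas phase wherever nothing else is named, with each barrier counted from the separated molecules. The calculation gives a barrier of 4.5 kcal/mol in electronic energy above the separated molecules at ωB97M-V/def2-TZVP//B3LYP-D3(BJ)/def2-SVP in the gas phase. What does the zero-point term do to this figure? The step then has a barrier of 4.3 kcal/mol in electronic energy with zero-point energy above the separated molecules at ωB97M-V/def2-TZVP//B3LYP-D3(BJ)/def2-SVP in the gas phase. Next comes a barrier of 3.3 kcal/mol in enthalpy above the separated molecules at ωB97M-V/def2-TZVP//B3LYP-D3(BJ)/def2-SVP in the gas phase. The free energy is the next kind to place, and its first value is a barrier of 16.6 kcal/mol in free energy (harmonic, 1 atm) above the separated molecules at ωB97M-V/def2-TZVP//B3LYP-D3(BJ)/def2-SVP in the gas phase. How do the low modes enter? The saddle point then carries a barrier of 17.2 kcal/mol in free energy (low modes after Grimme, 1 atm) above the separated molecules at ωB97M-V/def2-TZVP//B3LYP-D3(BJ)/def2-SVP in the gas phase.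

The standard state of a free energy is the reference concentration at which every dissolved species is taken to stand. With this change of reference, the harmonic count brings a barrier of 14.8 kcal/mol in free energy (harmonic, 1 M) above the separated molecules at ωB97M-V/def2-TZVP//B3LYP-D3(BJ)/def2-SVP in the gas phase. The same change, applied to the treated low modes, brings a barrier of 15.3 kcal/mol in free energy (low modes after Grimme, 1 M) above the separated molecules at ωB97M-V/def2-TZVP//B3LYP-D3(BJ)/def2-SVP in the gas phase.

From where else can the count start? How far apart do the two zeros lie? Counted from the complex of the two partners the barrier in electronic energy at B3LYP-D3(BJ)/def2-SVP in the gas phase is 13.3 kcal/mol higher than counted from the separated molecules. Keep basis-set superposition in mind: with a double-zeta basis, partners that sit close use each other's basis functions, so the complex and the saddle point both come out a few kcal/mol too low relative to the separated molecules. The calculation arrives at a barrier of 14.9 kcal/mol in electronic energy above the complex of the two partners at ωB97M-V/def2-TZVP//B3LYP-D3(BJ)/def2-SVP in the gas phase. The same zero carries a barrier of 15.2 kcal/mol in free energy (low modes after Grimme, 1 atm) above the complex of the two partners at ωB97M-V/def2-TZVP//B3LYP-D3(BJ)/def2-SVP in the gas phase.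

Where does the step lead? The step has a reaction energy of -19.9 kcal/mol in electronic energy between the minima at the two ends of the path at ωB97M-V/def2-TZVP//B3LYP-D3(BJ)/def2-SVP in the gas phase. The path has a reaction energy of -19.3 kcal/mol in electronic energy between the minima at the two ends of the path at B3LYP-D3(BJ)/def2-SVP in the gas phase.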